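The bonds to be made and broken can be read from the reaction as drawn: `c1(O)c(c(c(c(O)c1C)[CH:7]=[O:8])O)C(CCc1ccccc1)=O.[CH:10](/C)=[CH:5]\[N:4]1CCC[C@H]1[C:2](=O)[OH:6]>>[N+:4]1(/[C@@H](CCC1)[C:2](=O)[O-:6])=[CH:5]\[C@@H:10](C)[C@H:7](c1c(c(C(CCc2ccccc2)=O)c(c(C)c1O)O)O)[OH:8]`. Two bonds form, C7-C10 and O8-H6, and one breaks, H6-O6. H6 is bonded to O6 in the propanal proline enamine and to O8 in the product. The drawing shows further changes: C5-C10 drops to a single bond, N4-C5 rises to a double bond, and C7-O8 turns into a single bond. In the product, N4 carries a formal positive charge and O6 a formal negative one. As drawn, the step is an addition of a proline enamine to an aldehyde.

How high is the barrier of this step? Does that question have one answer, or does the answer depend on the kind of energy and on the zero of the count?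

Throughout this discussion, gas-phase electronic energy is meant, counted from the separated molecules, unless noted. A neural network potential named OrbMol v2 produced the energies and coordinates.

Begin with the bare electronic energy: the step has a barrier of 2.3 kcal/mol in electronic energy above the isolated molecules. The next kind of energy is free energy, with its low modes treated after Grimme. In that treatment, the entropy of each vibration lies between that of a harmonic oscillator and that of a free rotor, and the softer the vibration, the closer to the rotor, while zero-point energy and enthalpy stay harmonic. The barrier measured from the isolated molecules goes up by 16.6 kcal/mol once free energy (Grimme's treatment of low modes, at 298 K and 1 atm) is used instead of electronic energy. The step then carries a barrier of 18.9 kcal/mol in free energy above the isolated molecules. The barrier is that of a single starting conformer.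

From where is the barrier counted? Two partners offer two zeros: the separate molecules, used so far, and the minimum that they form with each other. For that second zero, the calculation yields a barrier of 15.6 kcal/mol in electronic energy above the complex of both partners. From the partners' complex the electronic barrier is 13.3 kcal/mol higher than from the separated molecules. The free-energy counterpart is a barrier of 16.4 kcal/mol in free energy above the complex of the two partners.

One question remains: how does the product stand against the reactants? This step has a 4.9 kcal/mol reaction energy in electronic energy between the two end minima (the zero here is the complex, not the separate molecules). The potential stands in for ωB97M-V/def2-TZVPD. A shift fitted to DFT on similar steps lowered the energy of the saddle point by three tenths of a kcal/mol. Zero-point energy is left out of the electronic energies, and a hydrogen moves in this step. Not drawn is a hydrogen bond at all three points, from a hydroxyl hydrogen of the substrate to O8.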